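`[cH:5]1cc2NC(=O)C(C)(C)c2[c:10]([F:7])[c:4]1-[c:6]1[n:1]([CH3:2])c(c[cH:9]1)C#N`

This molecule has a benzene ring fused to a five-membered ring that holds a carbonyl, a nitrogen bearing a hydrogen, and a carbon bearing two methyl groups. A single bond joins the benzene ring to another five-membered ring, a pyrrole with a methyl group on N1 and a nitrile on the carbon beside N1. Here it is: `[cH:5]1cc2NC(=O)C(C)(C)c2[c:10]([F:7])[c:4]1-[c:6]1[n:1]([CH3:2])c(c[cH:9]1)C#N`. The part that moves is the bond C6-C4, with the pyrrole turning against the benzene ring. No bond forms or breaks: this is the passage of two linked aromatic rings through one plane. Of the four atoms beside the axis, C10 bears a fluorine, C5 bears a hydrogen, N1 bears a methyl group and C9 bears a hydrogen. Both energies and geometries were produced by a neural network potential, OrbMol v2.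

The forecaster looked at the drawing and took the methyl on N1 pressing against H5 in the flat form as the main clash, a real steric contact that the ring could relieve only partly by splaying its bonds. On the other edge, H9 on C9 faced F7, and the forecaster judged this contact mild, perhaps even slightly attractive, as the wider exterior angles of the five-membered ring held those atoms apart. F7 was buttressed, though, by the nearby ring carbon bearing the two methyls, and it could not bend away, which added a modest penalty. Conjugation from the electron-rich pyrrole into the benzene ring, the forecaster reasoned, favoured flatness and won back some energy at the flat point, keeping the barrier small. The start was therefore taken to be clearly twisted, more than in a simple phenylpyrrole with a methyl, as fluorine added bulk on the other side. The barrier was then set as the strain between methyl and hydrogen plus the contact between fluorine and hydrogen, less the gained conjugation. The other flat form, with the methyl against fluorine, was thought much higher, but it lay off the path.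

The scale is gas-phase electronic energy, from the first minimum. The calculation found a saddle point 5.4 kcal/mol above the start. The path was followed from one initial conformer. The forecast of 4.5 kcal/mol for the barrier lay 0.9 kcal/mol too low. The end lies at 0.0 kcal/mol against the start, which counts as level. The potential aims to copy ωB97M-V in def2-TZVPD.

Turning to shape, at the transition state N1 faces C5 and C9 faces C10. The angle between the two ring planes moves from about 55° through 0° at the saddle to about 55°. The guess of 52° for the twist at the start was about 3° too narrow. At the saddle point the torsion angle N1-C6-C4-C10 comes to 180°. Now watch the two edges of the molecule as it turns. Where N1 passes C5, H2···H5 closes to 2.03 Å at the transition state. At the transition state, where C9 meets C10, H9···F7 is down to 2.11 Å. At the hinge, the geometry reads like this. The angle C6-C4-C5 passes from 122° in the form it leaves to 125° at the saddle point and to 122° in the form it reaches. At the saddle point C6-C4 is 1.48 Å; it is 1.47 Å in the form it leaves and 1.47 Å in the form it reaches. The passage with N1 facing C10 was not computed.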